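What the drawings offer first is the set of groups on the reacting atoms. The tert-butyl member runs as `[CH2:8]=[NH+:6][CH2-:3].CC(C)(C)[CH:5]=[CH2:1]>>CC(C)(C)[C@H:5]1[CH2:3][NH:6][CH2:8][CH2:1]1`, and the methoxymethyl member as `[CH2:8]=[NH+:6][CH2-:3].COC[CH:5]=[CH2:1]>>COC[C@H:5]1[CH2:3][NH:6][CH2:8][CH2:1]1`. The dipole `[CH2:8]=[NH+:6][CH2-:3]` is common to both reactions. Its two ends, C3 and C8, are plain methylene groups, and N6 stands between them. On the alkene side C1 is a terminal methylene group as well. The one change sits on C5, an atom that gains a bond. C5 carries a tert-butyl group in `CC(C)(C)[CH:5]=[CH2:1]` and a methoxymethyl group in `COC[CH:5]=[CH2:1]`. Each group is joined to C5 through a saturated carbon. Two bonds form in each member, C8-C1 and C3-C5. A five-membered ring closes in both.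

From the structures one would expect neither group to conjugate with the double bond, so the two barriers should lie close to each other. The forecaster reasoned that the difference would come from the room each group needs beside the approaching dipole. It thought a tert-butyl group joined directly to C5 would raise the barrier. The methoxymethyl group should swing out of the way on its methylene spacer. The forecaster expected the methoxymethyl member to have the lower barrier. It thought the unsubstituted dipole ends would limit the gap.

Unless something else is named, barriers are counted from the separated molecules and given in electronic energy, in the gas phase, at ωB97M-V/def2-TZVP//B3LYP-D3(BJ)/def2-SVP. The blind forecast that the methoxymethyl member would have the lower barrier holds: the barrier in electronic energy above the separated molecules at ωB97M-V/def2-TZVP//B3LYP-D3(BJ)/def2-SVP in the gas phase for the methoxymethyl member, 0.0 kcal/mol, is lower than that for the tert-butyl member, 2.1 kcal/mol. On the size of the gap, the blind forecast of 2.0 kcal/mol for the gap by which the methoxymethyl member would lie below the other, both barriers taken in electronic energy above the separated molecules at ωB97M-V/def2-TZVP//B3LYP-D3(BJ)/def2-SVP in the gas phase, came out 0.1 kcal/mol too small, which counts as a hit. Between the two members, the barrier in electronic energy above the separated molecules at ωB97M-V/def2-TZVP//B3LYP-D3(BJ)/def2-SVP in the gas phase of the methoxymethyl member lies 2.1 kcal/mol below that of the tert-butyl member.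

The change stands on C5, and the bond to look at next is C3-C5. C3-C5 at the transition state of the tert-butyl member, 2.54 Å, is longer than that bond at the transition state of the methoxymethyl member, 2.50 Å. The other new bond joins C8 to C1, at the methylene end of the alkene. C8-C1 at the transition state of the tert-butyl member, 2.47 Å, is shorter than that bond at the transition state of the methoxymethyl member, 2.52 Å. Within each member the two bonds can then be set against each other. C3-C5 at the transition state of the tert-butyl member, 2.54 Å, is longer than C8-C1, 2.47 Å, and C8-C1 at the transition state of the methoxymethyl member, 2.52 Å, and C3-C5, 2.50 Å, are about the same.

By bond order is meant the Wiberg bond order in the IAO basis, at B3LYP-D3(BJ)/def2-SVP. As for how far each bond has come, at the transition state of the tert-butyl member, C8-C1 and C3-C5 are about equally far along, and C8-C1 and C3-C5 are about equally far along at the transition state of the methoxymethyl member. The two members are about the same in the share of its change in bond order that C8-C1 has made and the share of its change in bond order that C3-C5 has made, all at the transition state. The transition state is early in both members.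

Where the step ends, the reaction energy in electronic energy between the separate, relaxed molecules of the two sides at ωB97M-V/def2-TZVP//B3LYP-D3(BJ)/def2-SVP in the gas phase for the methoxymethyl member, -73.9 kcal/mol, is lower than that for the tert-butyl member, -72.1 kcal/mol. Finally, the barrier in electronic energy above the separated molecules at B3LYP-D3(BJ)/def2-SVP in the gas phase for the methoxymethyl member, -2.6 kcal/mol, is lower than that for the tert-butyl member, -0.4 kcal/mol.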